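In `C=[CH:3][N:4](O)[C:9](C)=[O:7]`, nitrogen N4 carries three groups: a hydroxyl group, a vinyl group bound through its inner carbon C3, and an acetyl group bound through its carbonyl carbon C9. The product as drawn is `C=[CH:3][O:7]/[C:9](C)=[N:4]/O`.

What changes in this step is this: a carbon-oxygen bond forms, a carbon-nitrogen bond breaks, a carbon-nitrogen single bond becomes a double bond and a carbon-oxygen double bond becomes a single bond; the class of this step holds steps that start from one molecule, taken from two public data sets and computed anew, that share one pattern of such changes with it. The sorting looks at the changing bonds and at which of them share an atom, at nothing beyond in the molecule; the members hold up to 10 non-hydrogen atoms.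

What stands next to the reacting atoms? C3 bears one hydrogen and a double bond to a methylene end. C9 bears a methyl group and a double bond to O7, the acetyl oxygen. The hydroxyl oxygen on N4 is a second oxygen in the molecule, and it lies outside the reacting atoms.

Which atoms make up the reacting set? There are four: C3, N4, C9 and O7, joined in the reactant as an open chain from C3 through N4 and C9 to O7. At the saddle point these four form a ring of four atoms.

What is new in the product? C3-N4 breaks and C3-O7 forms, which places the vinyl group on O7. C9-O7 drops to a single bond and C9-N4 rises to a double bond. N4 now bears the hydroxyl group and its double bond to C9, the unit of an oxime, and O7 links C9 to the vinyl group as an ether oxygen.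

The two barriers are taken from the minimum at the reactant end of the path; one level serves throughout, B3LYP-D3(BJ)/def2-SVP in the gas phase, for geometries and harmonic frequencies too; in this class one molecule passes through the saddle point. To the electronic barrier is added the change in zero-point energy, the energy that a molecule's vibrations keep even at absolute zero. In electronic energy the barrier is 64.9 kcal/mol, with zero-point energy 62.8 kcal/mol: this step's correction comes to -2.1 kcal/mol. The class is counted over 111 steps: their median correction is -2.5 kcal/mol, and four in five of them fall between -2.8 kcal/mol and -1.6 kcal/mol; the step told here lies inside that range. For a further step of the class: its electronic barrier less 2.5 kcal/mol, margin 0.9 kcal/mol: enough in at least four of five counted steps. On this step the rule predicts 62.4 kcal/mol, the calculation finds 62.8 kcal/mol, 0.4 kcal/mol away, inside the margin.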